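Question: how high is the barrier of this step, and how far does the figure depend on what is counted?

In `C1CC1[N+:1](=[CH2:9])[O-:7].CC[C:8]#[C:4]C(C)=O>>CC[C:8]1=[C:4](C(C)=O)[O:7][N:1](C2CC2)[CH2:9]1`, C9 is a bare methylene end bonded to N1, and N1 carries the cyclopropyl ring and O7. C8 carries the ethyl group, C4 carries the acetyl group, and the two are joined by a triple bond. The bonds C9-C8 and O7-C4 form, C9-N1 drops to a single bond, and C8-C4 drops to a double bond. The product holds a five-membered ring. The step drawn here, read from left to right, is a 1,3-dipolar cycloaddition of a nitrone to an alkyne.

The forecaster expected that donation from a filled orbital of the nitrone into the empty orbital of the alkyne would lower the barrier. It reasoned that the acetyl group would make that alkyne strongly electron-poor. The forecaster pictured an early transition state. For the reaction energy, the forecaster reasoned that two sigma bonds would replace a weaker alkyne pi bond and the nitrone pi bond. It expected the product to gain from a double bond conjugated with the acetyl group. The forecaster judged that the five-membered ring would cost little energy.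

The level is ωB97M-V/def2-TZVP//B3LYP-D3(BJ)/def2-SVP in the gas phase, the energies are given in electronic energy and a barrier is counted from the separated molecules, unless something else is named. The calculation arrives at a barrier of 9.9 kcal/mol at ωB97M-V/def2-TZVP//B3LYP-D3(BJ)/def2-SVP in the gas phase, in electronic energy, above the separated molecules. The blind forecast of 14.0 kcal/mol for the barrier in electronic energy above the separated molecules at ωB97M-V/def2-TZVP//B3LYP-D3(BJ)/def2-SVP in the gas phase proved 4.1 kcal/mol too high.

The kind of energy comes next. The zero-point term brings a barrier of 11.2 kcal/mol at ωB97M-V/def2-TZVP//B3LYP-D3(BJ)/def2-SVP in the gas phase, in electronic energy with zero-point energy, above the separated molecules. The enthalpy of activation is the difference in enthalpy between the saddle point and the starting molecules, with zero-point and thermal energy counted in. For this quantity the saddle point shows a barrier of 10.7 kcal/mol at ωB97M-V/def2-TZVP//B3LYP-D3(BJ)/def2-SVP in the gas phase, in enthalpy, above the separated molecules. Free energy opens with a barrier of 25.1 kcal/mol at ωB97M-V/def2-TZVP//B3LYP-D3(BJ)/def2-SVP in the gas phase, in free energy (harmonic, 1 atm), above the separated molecules. The treatment of low modes brings a barrier of 25.2 kcal/mol at ωB97M-V/def2-TZVP//B3LYP-D3(BJ)/def2-SVP in the gas phase, in free energy (low modes after Grimme, 1 atm), above the separated molecules. A change of standard state brings a barrier of 23.2 kcal/mol at ωB97M-V/def2-TZVP//B3LYP-D3(BJ)/def2-SVP in the gas phase, in free energy (harmonic, 1 M), above the separated molecules. With both changes, the step has a barrier of 23.3 kcal/mol at ωB97M-V/def2-TZVP//B3LYP-D3(BJ)/def2-SVP in the gas phase, in free energy (low modes after Grimme, 1 M), above the separated molecules.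

Now the level of theory. On the geometries optimised at B3LYP-D3(BJ)/def2-SVP, the saddle point's and those of the minima on both sides, the barrier in electronic energy above the separated molecules in the gas phase comes to 2.8 kcal/mol at B3LYP-D3(BJ)/def2-SVP, 10.7 kcal/mol at B3LYP/6-31G(d), 8.1 kcal/mol at B3LYP-D3(BJ)/def2-TZVP, 9.3 kcal/mol at ωB97X-D/6-311+G(d,p) and 9.9 kcal/mol at ωB97M-V/def2-TZVP. Against the level of the geometries, from B3LYP-D3(BJ)/def2-SVP to B3LYP/6-31G(d)//B3LYP-D3(BJ)/def2-SVP the barrier, counted from the separated molecules, rises by 7.9 kcal/mol; both barriers are in electronic energy in the gas phase. Likewise, from B3LYP-D3(BJ)/def2-SVP to B3LYP-D3(BJ)/def2-TZVP//B3LYP-D3(BJ)/def2-SVP the barrier, counted from the separated molecules, rises by 5.3 kcal/mol; both barriers are in electronic energy in the gas phase. In the third comparison, from B3LYP-D3(BJ)/def2-SVP to ωB97X-D/6-311+G(d,p)//B3LYP-D3(BJ)/def2-SVP the barrier, counted from the separated molecules, rises by 6.5 kcal/mol; both barriers are in electronic energy in the gas phase.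

Continuum media come last. The barrier, counted from the separated molecules, rises by 2.2 kcal/mol on the way from the gas phase into a conductor-like polarizable continuum model of acetonitrile, at B3LYP-D3(BJ)/def2-SVP, in electronic energy. Next, the barrier, counted from the separated molecules, rises by 2.0 kcal/mol on the way from the gas phase into the SMD (solvation model based on density) continuum model of acetonitrile, at B3LYP-D3(BJ)/def2-SVP, in electronic energy. In the third medium, the barrier, counted from the separated molecules, rises by 1.3 kcal/mol on the way from the gas phase into a conductor-like polarizable continuum model of toluene, at B3LYP-D3(BJ)/def2-SVP, in electronic energy. In the fourth, the barrier, counted from the separated molecules, rises by 2.0 kcal/mol on the way from the gas phase into the SMD (solvation model based on density) continuum model of toluene, at B3LYP-D3(BJ)/def2-SVP, in electronic energy.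

The step has a reaction energy of -41.8 kcal/mol at ωB97M-V/def2-TZVP//B3LYP-D3(BJ)/def2-SVP in the gas phase, in electronic energy, between the minima at the two ends of the path. It also shows a reaction energy of -39.2 kcal/mol at B3LYP-D3(BJ)/def2-SVP in the gas phase, in electronic energy, between the minima at the two ends of the path. The calculation further holds a reaction energy of -52.2 kcal/mol at ωB97M-V/def2-TZVP//B3LYP-D3(BJ)/def2-SVP in the gas phase, in electronic energy, between the separate, relaxed molecules of the two sides. As for the reaction energy, the blind forecast of -47.0 kcal/mol for the reaction energy in electronic energy between the separate, relaxed molecules of the two sides at ωB97M-V/def2-TZVP//B3LYP-D3(BJ)/def2-SVP in the gas phase proved 5.2 kcal/mol too high.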